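Student: How close can someone get to the barrier and the transition state of this fragmentation from the drawn structures alone?

Let me begin with what the forecaster could see and what was hidden. It had the structures, the list of bonds that change, and the question. It had no length, no bond order and no energy from the calculation.

The reaction is `[H]/N=[C:7](\C)[C:8](C)(C)[C:9](=O)[NH2:3]>>C[C:8](C)=[C:9]=O.[H]/N=[C:7](\C)[NH2:3]`. In the reactant `[H]/N=[C:7](\C)[C:8](C)(C)[C:9](=O)[NH2:3]`, the quaternary carbon C8 carries two methyl groups, the imine carbon C7 and the amide carbon C9. The amino nitrogen N3 is bonded to C9. In the products, N3 is bonded to C7 in `[H]/N=[C:7](\C)[NH2:3]`, and C8 and C9 stay joined in `C[C:8](C)=[C:9]=O`. So C7-N3 forms, while C8-C7 breaks and C9-N3 breaks. At the transition state the reacting atoms C7, C8, C9 and N3 form a ring of four atoms.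

Now the reasoning from the structures. The forecaster reasoned that the amide nitrogen would be a poor nucleophile, since its lone pair was thought to be shared with the carbonyl group and would have to twist away to reach C7. It judged the imine carbon to be only a moderate electrophile, with no acid to help. The forecaster argued that four-centre exchanges of bonds between heavy atoms should have high barriers, and it expected the same of this one. The forecaster thought that the products would lie above the reactant in energy, and it concluded that the transition state should be late. It expected both breaking bonds to be well stretched there. The forecaster pictured the amino group as largely handed over, so C9-N3 should be long. It pictured an almost linear ketene fragment leaving the amidine carbon, so C8-C7 should be long as well.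

The saddle point and the energies are the RGD1 data set's: electronic energies at B3LYP-D3/TZVP in the gas phase, each side as the set optimised it, each molecule on its own. The set assigned the saddle point to this reaction with a trained classifier and reports no path followed from it at a DFT level. Bond orders (Wiberg, IAO basis) and IAO charges are ours, at B3LYP-D3(BJ)/def2-SVP on the set's geometries.

Take the geometry of the four-membered ring, one bond at a time. For the carbon-carbon bond that breaks, the optimised saddle point has a C8-C7 distance of 1.90 Å at the transition state. The forecast of 2.00 Å for C8-C7 came out 0.10 Å too long, which counts as a hit. The bond from the amide carbon to nitrogen comes next, and here the structure shows a C9-N3 distance of 1.55 Å. For this second length, the forecast of 2.05 Å for C9-N3 came out 0.50 Å too long. The new bond completes the ring with a C7-N3 distance of 1.64 Å.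

The bond orders tell how far each bond has changed at that one geometry. C7-N3 stands at 59% of its change in bond order, and C8-C7 stands at 43% of its change in bond order. C9-N3 stands at 35% of its change in bond order. On average the three forming and breaking bonds stand at 46% of their change in bond order. As to where the saddle point stands between the two sides: the blind forecast that the transition state would be late does not hold: the transition state is central.

That leaves the energies. Between the reactant and the two products the calculation finds a reaction energy of 32.5 kcal/mol. For the back reaction there is a 41.9 kcal/mol reverse barrier above the separate products. In the forward direction the computed result is a barrier of 74.4 kcal/mol above the reactant. On the height of this climb, the blind forecast of 60.0 kcal/mol for the barrier came out 14.4 kcal/mol too low.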